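Start with the ring where the bonds change: at the transition state the reacting atoms form a ring of five. As drawn, the step is `CC(=O)[C:6]#[N+:1][N-:5]C.FC(F)[C:9]#[CH:3]>>CC(=O)[c:6]1[n:1][n:5](C)[c:9](C(F)F)[cH:3]1`. That ring runs C6, N1, N5, C9, C3. C6 carries the ketone group, N5 the methyl group, C9 the difluoromethyl group, and C3 its hydrogen. N1 bears a formal plus charge and N5 a formal minus charge. Two bonds form, C6-C3 and N5-C9.

As drawn, from left to right, this step is a 1,3-dipolar cycloaddition of a nitrile imine to an alkyne.

So what is the barrier of this one saddle point? Which kind of energy is being quoted, and where does the count begin? How far does the number move from one kind of energy to the next?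

Unless something else is named, barriers are counted from the separated molecules and given in electronic energy, in the gas phase, at ωB97M-V/def2-TZVP//B3LYP-D3(BJ)/def2-SVP. The calculation gives a barrier of 2.9 kcal/mol at ωB97M-V/def2-TZVP//B3LYP-D3(BJ)/def2-SVP in the gas phase, in electronic energy, above the separated molecules.

Now go through the kinds of energy. Zero-point energy is the next one, and the computed count there is a barrier of 3.5 kcal/mol at ωB97M-V/def2-TZVP//B3LYP-D3(BJ)/def2-SVP in the gas phase, in electronic energy with zero-point energy, above the separated molecules. For enthalpy the calculation has a barrier of 3.3 kcal/mol at ωB97M-V/def2-TZVP//B3LYP-D3(BJ)/def2-SVP in the gas phase, in enthalpy, above the separated molecules. Harmonic free energy comes out as a barrier of 15.7 kcal/mol at ωB97M-V/def2-TZVP//B3LYP-D3(BJ)/def2-SVP in the gas phase, in free energy (harmonic, 1 atm), above the separated molecules.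

The treatment of low modes after Grimme gives each vibration an entropy between that of a harmonic oscillator and that of a free rotor, the softer the vibration the closer to the rotor, while zero-point energy and enthalpy stay harmonic. With that treatment the computed count is a barrier of 16.6 kcal/mol at ωB97M-V/def2-TZVP//B3LYP-D3(BJ)/def2-SVP in the gas phase, in free energy (low modes after Grimme, 1 atm), above the separated molecules.

The last switch is the standard state. Harmonic free energy now shows a barrier of 13.8 kcal/mol at ωB97M-V/def2-TZVP//B3LYP-D3(BJ)/def2-SVP in the gas phase, in free energy (harmonic, 1 M), above the separated molecules. With the Grimme low modes the calculation has a barrier of 14.7 kcal/mol at ωB97M-V/def2-TZVP//B3LYP-D3(BJ)/def2-SVP in the gas phase, in free energy (low modes after Grimme, 1 M), above the separated molecules.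

Next, the starting point of the count. The separated molecules have been the zero so far. The complex of the two partners is the minimum at the reactant end of the path, a zero of its own. From there the calculation finds a barrier of 8.5 kcal/mol at ωB97M-V/def2-TZVP//B3LYP-D3(BJ)/def2-SVP in the gas phase, in electronic energy, above the complex of the two partners. With the Grimme low modes, the free energy count from that zero is a barrier of 9.4 kcal/mol at ωB97M-V/def2-TZVP//B3LYP-D3(BJ)/def2-SVP in the gas phase, in free energy (low modes after Grimme, 1 M), above the complex of the two partners.

How far apart do the two zeros lie? Counted from the complex of the two partners the barrier in electronic energy at B3LYP-D3(BJ)/def2-SVP in the gas phase is 8.4 kcal/mol higher than counted from the separated molecules. Keep basis-set superposition in mind: with a double-zeta basis, partners that sit close use each other's basis functions, so the complex and the saddle point both come out a few kcal/mol too low relative to the separated molecules.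

Where does the step lead? It ends at the product `CC(=O)c1cc(C(F)F)n(C)n1`. The step shows a reaction energy of -109.3 kcal/mol at B3LYP-D3(BJ)/def2-SVP in the gas phase, in electronic energy, between the minima at the two ends of the path. The path shows a reaction energy of -113.3 kcal/mol at ωB97M-V/def2-TZVP//B3LYP-D3(BJ)/def2-SVP in the gas phase, in electronic energy, between the minima at the two ends of the path.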